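At the reactant end of the path no bond has started to change, and the molecule is still a single open chain: the sulfoxide `C[S@@](=O)CCC(=O)C(F)(F)F`. The step as drawn, with its reacting atoms labelled, is `C[S@@:9](=[O:4])[CH2:5][CH2:7]C(=O)C(F)(F)F>>C[S:9][OH:4].O=C(C(F)(F)F)[CH:7]=[CH2:5]`. As drawn, from left to right, this step is a sulfoxide syn elimination.

Reading along the chain from its sulfur end, S9 is the sulfinyl sulfur. It bears a methyl group, the oxygen O4 and the methylene carbon C5, and the structure marks it as a stereocentre. C5 is joined to S9 on one side and to C7 on the other, and it carries two hydrogens and no other substituent. C7 is a methylene carbon as well, and one of its two hydrogens is H7, the atom that moves in this step. Next to C7 stands a ketone carbonyl carbon, whose remaining substituent is a trifluoromethyl group. The reacting atoms are therefore S9, O4, C5, C7 and H7; the methyl group sits on S9, and the ketone with its trifluoromethyl group sits on C7.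

Three changes of bonding can be read off the two sides of the arrow, and two more come with them. H7-O4 forms, which gives the oxygen on sulfur a hydrogen. H7-C7 breaks. C5-S9 breaks, and this cuts the chain between sulfur and carbon. C7-C5 rises to a double bond, and S9-O4 drops to a single bond. One bond therefore forms and two break, and the single reactant becomes two molecules. The sulfur fragment is `C[S:9][OH:4]`, methanesulfenic acid, in which S9 is bonded to the methyl group and to O4, and O4 bears the former H7. The carbon fragment is `[CH2:5]=[CH:7]C(=O)C(F)(F)F`, a vinyl ketone: C5 has become a terminal methylene end, C7 bears one hydrogen, and the carbonyl group and the trifluoromethyl group stand on the same carbon skeleton as in the sulfoxide, now directly beside the new carbon-carbon double bond. At the saddle point of this step, the ketone carbonyl group is s-cis to the forming C7-C5 double bond.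

Energies are electronic, at B3LYP-D3(BJ)/def2-SVP in the gas phase, counted from the minimum at the reactant end of the path; how far a bond has come means the share made of its change in Wiberg bond order between the path's two ends. This step's barrier is 11.9 kcal/mol and its reaction energy +3.3 kcal/mol. The saddle point in numbers: H7-O4 1.20 Å (bond order 0.49), H7-C7 1.45 Å (bond order 0.37) and C5-S9 2.04 Å (bond order 0.71). There the three forming and breaking bonds have come 44% of their way on the mean; in its class, 65 steps computed alike, the median is 50% and eight of ten lie between 49% and 52%: this step lies under the lower end of that span. Up to a reaction energy of +1.2 kcal/mol, their median, these steps make up the half with the lower reaction energies, with saddle points at a median of 50%; the other half at 51%: within a point of each other: in this class the two halves do not part; this step is of the half with the higher reaction energies. Three classes computed alike, in the order of their median reaction energies, each with that median and with the median of how far the bonds have come at its saddle points: 239 steps of the kind a loss of carbon dioxide from a dioxazolone to an isocyanate (the Lossen type): -46.1 kcal/mol, 45%; 96 steps of the kind a [2,3]-sigmatropic rearrangement of an allylic sulfoxide or selenoxide (the Mislow-Evans type): -10.2 kcal/mol, 45%; this step's own class, 65 steps: +1.2 kcal/mol, 50%. A next step of this step's class has 2 points to allow for around the class's median: eight of ten or more of its steps keep within that. The def2-SVP basis is too small for the bonds of oxidised sulfur. With the geometries unchanged, a better level, ωB97M-V/def2-TZVP, gives this step a barrier of 19.4 kcal/mol and a reaction energy of +14.3 kcal/mol. At ωB97M-V/def2-TZVP the median reaction energy for this step's class would be about +10 kcal/mol in place of +1.2 kcal/mol. At ωB97M-V/def2-TZVP the median reaction energy for the [2,3]-sigmatropic rearrangement of an allylic sulfoxide or selenoxide would be about -1 kcal/mol in place of -10.2 kcal/mol. By experiment, the equilibrium between an allylic sulfoxide and its sulfenate usually lies on the side of the sulfoxide.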